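`C/[N:9]=[CH:4]/[C:8](C(F)(F)F)=[C:3](/C)[CH3:6]>>C[NH:9]/[CH:4]=[C:8](/C(F)(F)F)[C:3](C)=[CH2:6]`

`CC(=O)O[C:8](/[CH:4]=[N:9]/C)=[C:3](\C)[CH3:6]>>CC(=O)O/[C:8](=[CH:4]/[NH:9]C)[C:3](C)=[CH2:6]`

Read from left to right, both reactions drawn here are of one class: each is a [1,5] sigmatropic shift of hydrogen from a methyl group, cis to the imine carbon and facing the lone pair of nitrogen, to the nitrogen of a 1-azadiene, giving a dienamine.

Both reactions share one skeleton and one set of bond changes. Each starts from an open-chain imine whose nitrogen, N9, carries a methyl group and is double-bonded to C4, a carbon bearing one hydrogen. C4 is joined to C8, and C8 is double-bonded to C3, which carries two methyl groups; the carbon of one of these is C6, which bears H6. The atoms N9, C4, C8, C3 and C6 make up a chain of five. The bond H6-N9 forms and the bond H6-C6 breaks. Along the chain, C6-C3 rises to a double bond and C8-C4 rises to a double bond, while C3-C8 drops to a single bond and C4-N9 drops to a single bond. The one group that is changed sits on C8, the middle atom of the chain. In the trifluoromethyl member it is joined to C8 through its carbon; in the acetoxy member it is joined to C8 through an oxygen atom. C4 separates C8 from N9, and C3 separates C8 from C6, the two atoms between which H6 passes. Each product is a dienamine with a secondary amine nitrogen at N9 and a methylene end at C6, and C3 keeps its remaining methyl group.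

Both kinds of energy are computed on one set of geometries, optimised at B3LYP-D3(BJ)/def2-SVP, with the harmonic frequencies from there; either member's barrier starts from the reactant at its lowest located minimum; which barrier is the lower is said only for gaps over 1.0 kcal/mol; all barriers here come from one level, B3LYP-D3(BJ)/def2-SVP, in the gas phase; the free energies are for 298.15 K, each molecule taken as an ideal gas at 1 atm.

The trifluoromethyl member comes to a barrier of 21.6 kcal/mol in electronic energy, the acetoxy member to one of 27.1 kcal/mol; the trifluoromethyl member's is the lower by 5.5 kcal/mol.

In free energy one finds a barrier of 19.6 kcal/mol for the trifluoromethyl member and of 24.9 kcal/mol for the acetoxy member; the trifluoromethyl member's is the lower by 5.3 kcal/mol.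

The trifluoromethyl member's barrier moves by -2.0 kcal/mol from electronic energy to free energy, the acetoxy member's by -2.2 kcal/mol: the gap (the acetoxy member's barrier less the trifluoromethyl member's) goes from +5.5 kcal/mol to +5.3 kcal/mol and so moves by 0.2 kcal/mol.

Among 59 counted pairs that 47 reactions of the class form, a single barrier moves by a median of 1.9 kcal/mol, the gap of a pair by a median of 0.4 kcal/mol, signs left aside; eight of ten gaps stay within 0.9 kcal/mol; the order that is called in electronic energy, in 44 pairs, stands in free energy in 44, is turned round in none and is too close to call in none; this pair is one of those counted.

For a further pair of this class, take the gap in electronic energy as the estimate of the gap in free energy, usually to within 0.9 kcal/mol; the barriers themselves move at least twice as far: 1.9 kcal/mol in the median against 0.4 kcal/mol; these numbers are on the change of the kind of energy alone, not on how true the harmonic treatment is.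

This pair's own move of the gap, 0.2 kcal/mol, lies within the 0.9 kcal/mol that covers eight cases of ten; the order of the two holds, with the trifluoromethyl member the lower in electronic energy as in free energy.

How often such an estimate holds was counted on some computed cases of the class; for further cases it may hold less often.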